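`COC(=O)c1ccc([S@@:2](=[O:1])[C@@H:6](C)[CH3:4])cc1`

H4-O1 has to form, and H4-C4 and C6-S2 have to break, in the reaction `COC(=O)c1ccc([S@@:2](=[O:1])[C@@H:6](C)[CH3:4])cc1>>COC(=O)c1ccc([S:2][OH:1])cc1.C[CH:6]=[CH2:4]`. The step drawn here, read from left to right, is a sulfoxide syn elimination.

The reactant is `COC(=O)c1ccc([S@@](=O)C(C)C)cc1`. Its sulfur, S2, carries three groups as drawn: the doubly bonded oxygen O1, a benzene ring with an ester group on the opposite ring carbon, and the isopropyl carbon C6. C6 bears one hydrogen and two methyl groups. C4 is the carbon of one of these methyl groups, and H4 is one of the three hydrogens on C4. The hydrogen that has to reach O1 therefore starts on C4, and the carbon that has to leave S2 is C6, the neighbour of C4.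

On the product side, S2 keeps the ring and O1, and O1 now carries the former H4: that is `COC(=O)c1ccc(SO)cc1`. The other product, `[CH2:4]=[CH:6]C`, holds C6 and C4. In it C4-C6 rises to a double bond, while in the first product O1-S2 drops to a single bond. The drawing leaves open where the transition state lies on the path, how high it stands, and how the bonds to H4 keep time with each other.

The path has a single stage. Bond orders are Wiberg bond orders in the IAO basis and charges are IAO charges. Barriers are counted from the minimum at the reactant end of the path; unless something else is named they are given in electronic energy, in the gas phase, at B3LYP-D3(BJ)/def2-SVP.

The atoms to watch are H4, O1, C4, S2 and C6: 5% into the stretch of the path in which the bonds change, the electronic energy at B3LYP-D3(BJ)/def2-SVP in the gas phase stands at 6.3 kcal/mol above the minimum at the reactant end of the path; H4-O1 is 2.01 Å long (bond order 0.05), H4-C4 is 1.11 Å long (0.90), C6-S2 is 2.01 Å long (0.75).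

Where on the path does the transition state lie? The transition state comes at 59% of the stretch of the path in which the bonds change. How far have the forming and breaking bonds moved at that point? The three forming and breaking bonds have made 52% of their change in bond order at the transition state, on average: by that measure (under 40% early, over 60% late) it is central; where it lies on the way, in per cent of the stretch, is another measure. How high does the transition state stand? The calculation gives a barrier of 21.6 kcal/mol in electronic energy above the minimum at the reactant end of the path at B3LYP-D3(BJ)/def2-SVP in the gas phase. Beside it stands a barrier of 34.1 kcal/mol in electronic energy above the minimum at the reactant end of the path at ωB97M-V/def2-TZVP//B3LYP-D3(BJ)/def2-SVP in the gas phase.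

Do H4-C4 and H4-O1 change together or one after the other? Along the path H4-C4 and H4-O1 change together. Which of the two has come further at the transition state? At the transition state, H4-C4 and H4-O1 are about equally far along. Where does C6-S2 reach the midpoint of its change? C6-S2 reaches half of its change at 55% of the stretch of the path in which the bonds change.

Look again at H4, O1 and C4, and at S2 and C6: 76% into the stretch of the path in which the bonds change, the electronic energy at B3LYP-D3(BJ)/def2-SVP in the gas phase stands at 13.2 kcal/mol above the minimum at the reactant end of the path; H4-O1 is 1.01 Å long (bond order 0.72), H4-C4 is 1.69 Å long (0.14), C6-S2 is 2.59 Å long (0.13). The point at 76% of that stretch is not the path's end: its energy stands 10.2 kcal/mol above the minimum at the product end of the path. The calculation gives a reaction energy of 3.0 kcal/mol in electronic energy between the minima at the two ends of the path at B3LYP-D3(BJ)/def2-SVP in the gas phase. The def2-SVP basis is too small for the bonds of oxidised sulfur. B3LYP-D3(BJ)/def2-SVP puts this step's reaction energy too low: on the same geometries ωB97M-V/def2-TZVP gives +11.9 kcal/mol.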